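The forecaster had only the drawn structures, the list of bonds that change, and the method to be used. No energy, no distance and no charge from the calculation was in view. What the drawings give is this: partner A is `[H]/[O+]=[C-:2]/[N:9]=[O:7]`, which bears C2, O7 and N9, and partner B is `[CH2:4]=[NH:3]`, which bears N3 and C4. The full reaction is `[H]/[O+]=[C-:2]/[N:9]=[O:7].[NH:3]=[CH2:4]>>O[C:2]1=[N:9][O:7][NH:3][CH2:4]1`. Two new bonds are needed. C4-C2 forms, N3-O7 forms, and with them a ring closes. The product `O[C:2]1=[N:9][O:7][NH:3][CH2:4]1` is a five-membered ring that carries a hydroxy group on C2.

From the formal charges as drawn, the forecaster mistook C2 for the nucleophilic end of partner A and O7 for its electrophilic end, though the drawing is a resonance form of a nitrile oxide, in which O7 is the nucleophilic end and C2 the electrophilic one. It reasoned that in partner B the carbon C4 would take the attack and N3 would bring its lone pair. On that mistaken view of partner A, both new bonds would join ends that suit each other, and the forecaster thought the carbon-carbon pairing would be the stronger of the two. The forecaster expected a strong release of energy on going from a charge-separated open chain to a neutral ring. On that ground it expected the saddle point to come early, with both new bonds still long. The nitrogen-oxygen distance was guessed to be the longer one, since the forecaster thought that bond would be the weaker. Small partners and a reactive three-atom unit should, in the forecaster's view, give a low barrier.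

Now the calculation, starting with the geometry of the saddle point, where the reacting atoms form a ring of five. The carbon-carbon contact comes out as C4-C2 measuring 2.10 Å at the transition state, against C4-C2 measuring 1.52 Å at the product end of the path. The blind forecast of 2.15 Å for C4-C2 at the transition state was 0.05 Å too long, which counts as a hit. The optimised structure has N3-O7 measuring 2.32 Å, and the finished bond is N3-O7 measuring 1.45 Å at the product end of the path. For this heteroatom contact, the blind forecast of 2.35 Å for N3-O7 at the transition state was 0.03 Å too long, which counts as a hit.

How far has the bonding come at that point? A word on the bookkeeping: the bond orders are of Wiberg's kind, in the IAO basis and the charges are IAO charges, at B3LYP-D3(BJ)/def2-SVP. In these terms C4-C2 stands at 34% of its change in bond order at the transition state, and N3-O7 stands at 23% of its change in bond order. Over the pair, the two forming bonds have made 29% of their change in bond order on average. Along the whole route along the path the bonds change in one stage. On the position of the saddle point, the blind forecast that the transition state would be early holds: the saddle point is early.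

What does it cost to bring the two molecules into that shape? For the energies a convention is needed: unless something else is named, an energy here is an electronic energy at ωB97M-V/def2-TZVP on geometries from B3LYP-D3(BJ)/def2-SVP in the gas phase, and a barrier is counted from the complex of the two partners. Bending the fragments has its price, and the electronic distortion energy of partner A at B3LYP-D3(BJ)/def2-SVP in the gas phase, 12.9 kcal/mol, is larger than that of partner B, 4.1 kcal/mol. Set against this stands an electronic interaction energy of -10.8 kcal/mol between the two distorted partners at the transition state at B3LYP-D3(BJ)/def2-SVP in the gas phase. The exchange of electrons between the fragments is also on hand: partner A has given up 0.05 e of charge at the transition state.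

The ring closure as a whole has a reaction energy in electronic energy between the minima at the two ends of the path at ωB97M-V/def2-TZVP//B3LYP-D3(BJ)/def2-SVP in the gas phase that comes to -30.0 kcal/mol. That leaves the height of the climb, which depends on the functional used for the final energy: keeping the structures of the saddle point and of the minima on both sides as B3LYP-D3(BJ)/def2-SVP gave them, the barrier in electronic energy above the complex of the two partners in the gas phase is 11.8 kcal/mol at B3LYP-D3(BJ)/def2-SVP, 16.9 kcal/mol at M06-2X/def2-TZVP and 14.6 kcal/mol at ωB97M-V/def2-TZVP. The blind forecast of 12.0 kcal/mol for the barrier in electronic energy above the complex of the two partners at ωB97M-V/def2-TZVP//B3LYP-D3(BJ)/def2-SVP in the gas phase was 2.6 kcal/mol too low.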